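Let us take one step together, and you start from the drawing: `COC(=O)C[C:2](=[O:6])[CH2:7][SiH:3](C)C>>COC(=O)C[C:2]([O:6][SiH:3](C)C)=[CH2:7]`. The forecaster thought of silicon straight away, and it reasoned that silicon should be the natural atom to move because it could expand its coordination.

What can you read off the drawing? On the left, Si3 carries a hydrogen and two methyl groups and is bonded to C7. C7 is bonded to C2, and C2 holds O6 by a double bond. On the right, Si3 is bonded to O6, and C2 is doubly bonded to C7. So Si3-C7 breaks and Si3-O6 forms, while C7-C2 rises to a double bond and C2-O6 drops to a single bond. As drawn, from left to right, this step is a 1,3-shift of a silyl group from carbon to oxygen.

How high should the climb be? The forecaster pictured a cyclic arrangement of Si3, C7, C2 and O6 at the saddle point. The forecaster argued that this arrangement would cost energy, and it thought that rotating the silyl group into the plane of the carbonyl would cost energy too. The forecaster inferred a figure for the barrier from those costs.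

Where should the saddle point stand? The forecaster reasoned that trading a silicon-carbon bond for a stronger silicon-oxygen bond would make the product more stable. It reasoned that the saddle point should then lie somewhat before the midpoint, but it thought that the bonding would stay fairly symmetric. The forecaster concluded that the transition state would be central.

And the lengths? The forecaster expected Si3-C7 to be stretched from its normal length and Si3-O6 to be still longer than in the product, and it guessed a value for each.

Now to the calculation: the level is PBE0-D3(BJ)/def2-SVP//B3LYP-D3(BJ)/def2-SVP in the gas phase and the energies are given in electronic energy, unless something else is named; a barrier is counted from the minimum at the reactant end of the path. How high is the climb? The calculation gives a barrier of 33.5 kcal/mol in electronic energy above the minimum at the reactant end of the path at PBE0-D3(BJ)/def2-SVP//B3LYP-D3(BJ)/def2-SVP in the gas phase. The blind forecast of 28.0 kcal/mol for the barrier in electronic energy above the minimum at the reactant end of the path at PBE0-D3(BJ)/def2-SVP//B3LYP-D3(BJ)/def2-SVP in the gas phase came out 5.5 kcal/mol too low. For the whole step, the same calculation has a reaction energy in electronic energy between the minima at the two ends of the path at PBE0-D3(BJ)/def2-SVP//B3LYP-D3(BJ)/def2-SVP in the gas phase that comes to -4.4 kcal/mol.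

What about the lengths? Take the bond that breaks. You start with Si3-C7 measuring 1.93 Å at the reactant end of the path. Next comes Si3-C7 measuring 2.29 Å at the transition state. The forecast of 2.25 Å for Si3-C7 came out 0.04 Å too short, which counts as a hit. Now take the bond to oxygen, which settles at Si3-O6 measuring 1.70 Å at the product end of the path. Back on the saddle point you find Si3-O6 measuring 2.00 Å at the transition state. The forecast of 2.05 Å for Si3-O6 came out 0.05 Å too long, which counts as a hit.

For the bonding itself, charges are IAO charges and bond orders are Wiberg bond orders in the IAO basis, at B3LYP-D3(BJ)/def2-SVP. What do the two bonds to silicon show? The optimised structure has an Si3-O6 bond order of 0.37 at the transition state and an Si3-C7 bond order of 0.36. Around C2 you read a C7-C2 bond order of 1.41 beside a C2-O6 bond order of 1.36. What of the charges? Compare 0.97 e on Si3 at the reactant end of the path with 1.08 e on Si3 at the transition state. Then compare -0.42 e on O6 at the reactant end of the path with -0.53 e on O6 at the transition state.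

How far has each bond come? Si3-O6 has covered 48% of the way to its product bond order, and Si3-C7 has covered 56% of the way to its product bond order. Along the path the bonds change in one stage. On average the two forming and breaking bonds stand at 52% of their change in bond order at the transition state. The blind forecast that the transition state would be central holds: the saddle point is central.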